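Look at what hangs on the reacting atoms in `C[C:8](=[O:5])[N:3](C)[SiH2:1]c1ccccc1>>C/[C:8]([O:5][SiH2:1]c1ccccc1)=[N:3]\C`. On the left, silicon Si1 carries a phenyl ring and two hydrogens, and its fourth bond goes to nitrogen N3. N3 is the nitrogen of an amide: besides Si1 it carries a methyl group and the carbonyl carbon C8. C8 carries a methyl group of its own and a double bond to oxygen O5. O5 is bonded to C8 alone.

On the right the same atoms are joined differently. Si1 is now bonded to O5, still with its phenyl ring and its two hydrogens. N3 has parted from silicon, has kept its methyl group and is double-bonded to C8. C8 has kept its methyl group and holds O5 by a single bond. The silyl group has travelled from nitrogen to oxygen across the amide unit, and the amide on the left has become an imidate on the right.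

The bookkeeping is short. At silicon, one bond forms and one breaks. Between the central carbon and its two neighbours, the double bond changes places: the carbon-oxygen bond becomes single and the carbon-nitrogen bond becomes double. Neither methyl group changes its bonds, and the six-membered phenyl ring, the only ring in either structure, stays as drawn. For anyone handling this silyl amide, the practical question is how high the barrier to that shift is.

No structure was relaxed in a solvent: each number there rests on single points at the gas-phase geometries and is set against the gas phase; energies are electronic, at B3LYP-D3(BJ)/def2-SVP, the barrier counted from the minimum at the reactant end of the path; 0.5 kcal/mol or less counts as about the same. For this shift of Si1 from N3 to O5, the calculation finds a barrier of 14.3 kcal/mol in the gas phase. Acetonitrile lowers the barrier by 0.4 kcal/mol in the conductor-like model and lowers it by 0.8 kcal/mol in SMD: the first counts as about the same as in the gas phase. Toluene lowers the barrier by 0.2 kcal/mol in the conductor-like model and lowers it by 0.3 kcal/mol in SMD: both count as about the same as in the gas phase. Between the two solvents in the conductor-like model the barrier differs by 0.2 kcal/mol, which counts as about the same. The charges are IAO charges. The labelled atoms are silicon Si1, the amide nitrogen N3, the oxygen O5 and the carbon C8 between them; at these atoms Si1-O5 forms, Si1-N3 breaks, N3-C8 rises to a double bond and C8-O5 drops to a single bond. Signs aside, the labelled atoms bear about as much charge at the transition state as at the reactant end of the path. In every 100 steps computed alike whose labelled atoms bear about as much charge, signs aside, at the transition state, acetonitrile in the conductor-like model lowers the barrier in 47, raises it in 18 and leaves it about the same in 35: this step belongs to the 35 with about the same barrier; in SMD acetonitrile lowers this step's barrier.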